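`CC(=O)[N-:5]/[N+:9](C)=[N:4]/C.C[C:3]#[C:7]Br`

The ring of atoms where the bonds change has five members: N5, N9 and N4 from one molecule, C3 and C7 from the other. The whole step as drawn: `CC(=O)[N-:5]/[N+:9](C)=[N:4]/C.C[C:3]#[C:7]Br>>CC(=O)[N:5]1[N:9](C)[N:4](C)[C:7](Br)=[C:3]1C`.

Nitrogen side: `C/[N:4]=[N+:9](\C)[N-:5]C(C)=O`, an open chain of three nitrogens. N9 is the middle atom; it carries a methyl group and the formal positive charge. N4 is one end of the chain and also carries a methyl group. N5 is the other end; it carries the formal negative charge and an acetyl group, attached through the carbonyl carbon. So all three nitrogens bear a substituent, and the two end atoms of the chain are the ones that find new partners.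

Carbon side: `C[C:3]#[C:7]Br`, a short alkyne with two different ends. C7 carries the bromine and C3 carries a methyl group. Neither alkyne carbon has a hydrogen.

Now the step itself. N4-C7 forms, joining the methyl-bearing end of the chain to the bromine-bearing carbon. N5-C3 forms in the same step, joining the acetyl-bearing end to the methyl-bearing carbon. N4-N9 drops to a single bond. C7-C3 is a triple bond in the alkyne and a double bond in the product.

The product is `CC(=O)[N:5]1[C:3](C)=[C:7](Br)[N:4](C)[N:9]1C`, a neutral five-membered ring of three adjacent nitrogens and two adjacent carbons. Every substituent stays on its original atom. The acetyl group is on N5, flanked by the methyl-bearing N9 on one side and C3 on the other. N9 and N4 are neighbours, each with its methyl group. The bromine is on C7, next to N4, and the remaining methyl group is on C3, next to N5. The formal charges of the nitrogen chain are gone from the drawing.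

For this reaction's class there is a card, counted over 36 reactions that we computed ourselves; as drawn, each is a 1,3-dipolar cycloaddition of an azimine to an alkyne, and each has a path that joins its two ends; all of them pair an azimine with an internal alkyne or ethyne. At ωB97M-V/def2-TZVP//B3LYP-D3(BJ)/def2-SVP in the gas phase, all energies are electronic; a barrier counts from the separated molecules. The card's barriers have a median of 13.7 kcal/mol; eight of ten lie between 8.0 kcal/mol and 21.5 kcal/mol. As an estimate for a member left out, the median of the others has a mean absolute error of 3.5 kcal/mol; for 53% of the members it lies within two kcal/mol. The card's estimate for this reaction, made without it, comes to 13.8 kcal/mol. The barrier from the calculation itself is 10.8 kcal/mol. Among the card's barriers this one lies inside the span that holds eight of ten. The estimate missed by 3.0 kcal/mol, too high; that is about as large as the card's mean error of 3.5 kcal/mol. At the saddle point, for N4-C7 eight of ten of the card's reactions have 2.08 Å to 2.20 Å, the card estimates 2.15 Å, and the calculation gives 2.19 Å; for N5-C3 eight of ten of the card's reactions have 2.12 Å to 2.22 Å, the card estimates 2.19 Å, and the calculation gives 2.26 Å. Judged by how far the bond changes have come, the transition state is early.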